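How far along its path does the saddle point of this step lie, and where does that place the step among others of its class?

In `CC(C)/[CH:6]=[S+:1]/[O-:3]` the carbon C6 carries an isopropyl group and one hydrogen, and it is doubly bonded to S1. S1 in turn holds O3, and as drawn S1 bears a positive and O3 a negative formal charge. The isopropyl group joins C6 through a carbon that carries two methyl groups, and that carbon stands next to the reacting atom. In `CCCC[C:7]#[CH:8]` the triple bond runs between C7 and C8. C7 carries a straight butyl chain, attached through a methylene group, and C8 is the terminal carbon with one hydrogen. The product is `CCCC[C:7]1=[CH:8][C@@H:6](C(C)C)[S:1][O:3]1`.

As drawn, from left to right, this step is a 1,3-dipolar cycloaddition of a sulfine (a thiocarbonyl oxide) to an alkyne.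

Read from the labels, the two molecules join at both ends of the three-atom unit C6, S1, O3. Two new bonds form: C6-C8 and O3-C7. C6 meets the hydrogen-bearing end of the alkyne, and O3 meets the butyl-bearing end. C6-S1 drops to a single bond. C8-C7 goes from the triple bond of the alkyne to the double bond of the product. The ring of the product runs through C6, S1, O3, C7 and C8 in that order, and the formal charges of S1 and O3 are gone from the drawing.

Each reacting carbon keeps its group in the product. C6 now bears the isopropyl group, its hydrogen, S1 and C8, and it is drawn as a stereocentre with one defined configuration. C7 bears the butyl chain and O3 and is doubly bonded to C8. C8 keeps its hydrogen and now has C6 as a neighbour. S1 has two neighbours, C6 and O3. At the transition state the reacting atoms form a ring of five atoms.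

Counted from the complex of the two partners, the energies are electronic, at B3LYP-D3(BJ)/def2-SVP in the gas phase; how far a bond has come is measured by the share made of its change in Wiberg bond order from end to end of the path. The barrier comes to 18.7 kcal/mol, the reaction energy to -58.5 kcal/mol. The saddle point has C6-C8 at 2.14 Å (bond order 0.38) and O3-C7 at 2.29 Å (bond order 0.24). The 405 steps of its class, computed alike, have a median of 30% for how far the two forming bonds have come at the saddle point, and eight of ten lie between 28% and 31%; here it is 30% on the mean: this step lies at that median. Cut in two at their median reaction energy, -57.5 kcal/mol, these steps stand so: the more downhill half has its saddle points at a median of 29%, the other half at 30%: within a point of each other: in this class the two halves do not part; this step is of the more downhill half. Three classes, computed alike and ordered by their median reaction energies, each with that median and, behind it, the median of how far the bonds have come at its saddle points: this step's own class, 405 steps: -57.5 kcal/mol, 30%; 657 steps of the kind a 1,3-dipolar cycloaddition of a diazo compound to an alkene: -23.3 kcal/mol, 34%; 409 steps of the kind a retro-hetero-Diels-Alder loss of carbon dioxide from a 3,6-dihydro-2-pyranone to a diene: -0.4 kcal/mol, 53%. On a next step of this step's class allow for 2 points to either side of the class's median: eight of ten or more of its steps lie within that. Oxidised sulfur needs a larger basis than def2-SVP. With the geometries unchanged, a better level, ωB97M-V/def2-TZVP, gives this step a barrier of 25.2 kcal/mol and a reaction energy of -49.6 kcal/mol. At ωB97M-V/def2-TZVP the median reaction energy for this step's class would be about -50 kcal/mol in place of -57.5 kcal/mol. At ωB97M-V/def2-TZVP the median reaction energy for the 1,3-dipolar cycloaddition of a diazo compound to an alkene would be about -31 kcal/mol in place of -23.3 kcal/mol.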